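Here is what sits on and beside the reacting atoms in `COc1ccc[c:3]([N+:8]#[C-:6])c1>>COc1ccc[c:3]([C:6]#[N:8])c1`. C3 is a carbon of a six-membered benzene ring, and its two ring neighbours each carry one hydrogen. One of those neighbours stands between C3 and the ring carbon that holds the methoxy group, an oxygen with a methyl on it. The reacting group is attached to C3 through nitrogen: N8 sits directly on the ring, and C6 is the end atom, joined to N8 by a triple bond and bearing nothing else. As drawn, N8 has a formal plus charge and C6 a formal minus charge. As drawn, from left to right, this step is a rearrangement of an isocyanide to a nitrile.

One bond forms and one breaks. C3-N8 breaks and C3-C6 forms, so the ring carbon keeps the same two-atom unit with its ends exchanged. N8 and C6 are joined by a triple bond on both sides of the arrow. Nothing enters or leaves the molecule, and the reaction is a change of connection within one set of atoms. The methoxy group stays on its ring carbon, and the ring hydrogens stay where they are. In the product `COc1ccc[c:3]([C:6]#[N:8])c1`, C3 bears C6, C6 bears N8, and N8 is now the end atom. The formal charges are gone, and the ring carries a neutral cyano group.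

Electronic energies in the gas phase, barriers from the reactant at its lowest located minimum; both levels on geometries from B3LYP-D3(BJ)/def2-SVP. This step's barrier is 41.9 kcal/mol at B3LYP/def2-SVP and 42.1 kcal/mol at B3LYP-D3(BJ)/def2-SVP: it moves by +0.2 kcal/mol. Its class, 192 steps computed alike, has a median of +0.2 kcal/mol for that change, with eight of ten from -0.1 kcal/mol to +0.4 kcal/mol: this step lies inside that span. A small median move, +0.2 kcal/mol: on a next step of this class computed alike allow for 0.3 kcal/mol around the barrier at B3LYP/def2-SVP with the median added: so near the sum came to the barrier at B3LYP-D3(BJ)/def2-SVP in eight of ten or more of these steps. Held against this step: the sum, 42.1 kcal/mol, lies 0.0 kcal/mol from the barrier at B3LYP-D3(BJ)/def2-SVP, 42.1 kcal/mol: inside the allowance.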